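What could the forecaster see, and what not? It saw the drawn structures, the bonds that change, the level, the medium and what was asked. It saw no number from the calculation.

What is on the page? The step as drawn is `C[C:4](=[O:8])/[CH:7]=[CH:2]\[O:5][SiH2:3]c1ccco1>>C/[C:4]([O:8][SiH2:3]c1ccco1)=[CH:7]/[CH:2]=[O:5]`. In the reactant, Si3 is bonded to O5 and carries two hydrogens and a furyl ring. O8 is the carbonyl oxygen on C4, and C4 also bears a methyl group. O8-Si3 forms and O5-Si3 breaks. In the drawing, C4-C7 rises to a double bond and C2-O5 rises to a double bond. O8-C4 drops to a single bond and C7-C2 drops to a single bond. As drawn, from left to right, this step is a 1,5-shift of a silyl group between the two oxygens of a silyl enol ether of a 1,3-dicarbonyl compound.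

What did the forecaster make of this? The forecaster pictured a five-coordinate silicon bound to both oxygens at once. It reasoned that such a silicon arrangement should be relatively accessible. It also reasoned that the furyl group should make the silicon more accepting of the extra oxygen contact.

What shape should the saddle point have? The forecaster judged that reactant and product should lie close in energy. A nearly thermoneutral shift of this kind should have a central transition state. Both silicon-oxygen bonds should be stretched well beyond a normal single bond, with the forming one slightly longer than the breaking one. The forecaster concluded with one figure for the barrier and one length for each of these two bonds.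

Now to the calculation. What follows is electronic energy at ωB97X-D/def2-TZVP on geometries from B3LYP-D3(BJ)/def2-SVP in the gas phase wherever nothing else is named, with each barrier counted from the minimum at the reactant end of the path.

What motion carries the atoms across the saddle point? The optimised structure has a single imaginary frequency of 160i cm-1. O8-Si3 makes up 64% of the stretching of the two forming and breaking bonds in the imaginary mode. O5-Si3 makes up 36% of the stretching of the two forming and breaking bonds in the imaginary mode.

How long are the two silicon-oxygen bonds there? For the bond that forms, the calculation has an O8-Si3 distance of 1.75 Å at the product end of the path and an O8-Si3 distance of 1.95 Å at the transition state. The forecast of 1.98 Å for O8-Si3 came out 0.03 Å too long, which counts as a hit. For the bond that breaks, it has an O5-Si3 distance of 1.73 Å at the reactant end of the path and an O5-Si3 distance of 1.87 Å at the transition state. The forecast of 1.93 Å for O5-Si3 came out 0.06 Å too long, which counts as a hit. O5-Si3 at the transition state, 1.87 Å, is shorter than O8-Si3, 1.95 Å.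

How do the two ends of the path compare in energy? Here the computed value is a reaction energy in electronic energy between the minima at the two ends of the path at ωB97X-D/def2-TZVP//B3LYP-D3(BJ)/def2-SVP in the gas phase that comes to 1.1 kcal/mol.

How high is the climb to the saddle point? Several functionals can be set side by side on the same geometries. The barrier in electronic energy above the minimum at the reactant end of the path in the gas phase, always with the saddle point and the minima on both sides as optimised at B3LYP-D3(BJ)/def2-SVP, comes to 5.6 kcal/mol at B3LYP-D3(BJ)/def2-SVP, 5.5 kcal/mol at B3LYP-D3(BJ)/def2-TZVP, 5.2 kcal/mol at M06-2X/def2-TZVP, 4.1 kcal/mol at PBE0-D3(BJ)/def2-SVP and 5.4 kcal/mol at ωB97X-D/def2-TZVP. The blind forecast of 19.0 kcal/mol for the barrier in electronic energy above the minimum at the reactant end of the path at ωB97X-D/def2-TZVP//B3LYP-D3(BJ)/def2-SVP in the gas phase came out 13.6 kcal/mol too high.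

What does a surrounding continuum do to that climb? Going from the gas phase to a conductor-like polarizable continuum model of toluene at B3LYP-D3(BJ)/def2-SVP, in electronic energy, moves the barrier, counted from the reactant at its lowest located minimum, by 0.9 kcal/mol, which counts as about the same. Going from the gas phase to the SMD (solvation model based on density) continuum model of toluene at B3LYP-D3(BJ)/def2-SVP, in electronic energy, lowers the barrier, counted from the reactant at its lowest located minimum, by 1.1 kcal/mol. Going from the gas phase to a conductor-like polarizable continuum model of acetonitrile at B3LYP-D3(BJ)/def2-SVP, in electronic energy, lowers the barrier, counted from the reactant at its lowest located minimum, by 1.7 kcal/mol. Going from the gas phase to the SMD (solvation model based on density) continuum model of acetonitrile at B3LYP-D3(BJ)/def2-SVP, in electronic energy, lowers the barrier, counted from the reactant at its lowest located minimum, by 2.2 kcal/mol.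

What remains is the electronic picture of the saddle point, bond by bond. The bond orders are of Wiberg's kind, in the IAO basis and the charges are IAO charges, at B3LYP-D3(BJ)/def2-SVP. The two contacts to silicon carry O8-Si3 with a bond order of 0.42 at the transition state and O5-Si3 with a bond order of 0.51. In the backbone stand C4-C7 with a bond order of 1.31 and C2-O5 with a bond order of 1.38. Next come O8-C4 with a bond order of 1.43 and C7-C2 with a bond order of 1.44.

Where does the charge sit? At the oxygen that lets go, the calculation has -0.51 e on O5 at the reactant end of the path and -0.46 e on O5 at the transition state. At the oxygen that takes up the silicon, it has -0.45 e on O8 at the reactant end of the path and -0.47 e on O8 at the transition state. The silicon itself carries 0.99 e on Si3 at the reactant end of the path and 0.97 e on Si3 at the transition state.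

How far along the path does the saddle point stand? O8-Si3 stands at 58% of its change in bond order. O5-Si3 stands at 38% of its change in bond order. On average the two forming and breaking bonds stand at 48% of their change in bond order. The blind forecast that the transition state would be central holds: this is a central transition state.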